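In `N#C[C:6]1=[C:9](C#N)[C@:5]2(c3cccc(F)c3)[CH:2]=[CH:7][C@H:4]1[CH2:1][CH2:3]2>>N#C[c:6]1[c:9](C#N)[c:5](-c2cccc(F)c2)[cH:2][cH:7][cH:4]1.[CH2:1]=[CH2:3]`, the two bonds that have to break are C5-C3 and C4-C1, and no bond has to form between atoms that are unbonded in the reactant. As drawn, from left to right, this step is a retro-Diels-Alder loss of an alkene from a bicyclooctadiene to an arene.

The reactant has two bridgehead carbons, C4 and C5, joined by three two-carbon bridges, and any two of these bridges make up a six-membered ring with the bridgeheads. One bridge is saturated: C1 is a methylene carbon attached to C4, and C3 is a methylene carbon attached to C5. The second bridge is an alkene whose carbons each carry one hydrogen, with C2 attached to C5 and C7 attached to C4. The third bridge is an alkene with a cyano group on each carbon, with C9 attached to C5 and C6 attached to C4. The bridgehead C4 carries a hydrogen. The bridgehead C5 carries no hydrogen; its substituent is a fluorophenyl group, with the fluorine meta to the point of attachment. Both bonds that break run from a bridgehead to the saturated bridge. C1-C3 rises to a double bond, and these two methylene carbons leave as ethene, a separate molecule. The six remaining carbons make up the benzene ring that is new in the product, in the sequence C5, C9, C6, C4, C7, C2. Within that ring, C5-C9, C5-C2, C6-C4 and C4-C7 gain double-bond character, while the double bonds C9-C6 and C7-C2 of the reactant become ring bonds of the arene. On the ring, C5 bears the fluorophenyl group, C9 and C6 bear the neighbouring cyano groups, and C2, C7 and C4 each bear a hydrogen.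

Gas phase, electronic energies, barriers from the reactant at its lowest located minimum; the geometries come from B3LYP-D3(BJ)/def2-SVP. 29.4 kcal/mol at B3LYP/def2-SVP, 28.4 kcal/mol at B3LYP-D3(BJ)/def2-SVP: this step's barrier moves by -1.0 kcal/mol between the two. That move has a median of -1.1 kcal/mol in its class (112 steps computed alike) and runs from -1.5 kcal/mol to -0.8 kcal/mol in eight of ten: this step lies inside that span. What to allow for on a next step of this class computed alike: 0.4 kcal/mol around the barrier at B3LYP/def2-SVP with the class's median added, as in eight of ten or more of these steps. For this step too the sum came within the allowance: 28.3 kcal/mol, 0.1 kcal/mol from its barrier at B3LYP-D3(BJ)/def2-SVP; without the median added the miss is 1.0 kcal/mol; this step is itself among the 112 steps counted.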